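Two structures open the question: `C[C:7](=O)[CH2:4]/[C:6](N)=[CH:9]\O>>C[C:7](=O)[CH:9](O)[C:6](N)=[CH2:4]`. The forecaster thought of a migration of the acetyl group across a three-carbon unit. The drawing supplies the atoms of that unit. The reactant is an open chain in which the acetyl carbon C7 is bonded to the methylene carbon C4, and C4 is bonded to C6. C6 bears the amino group and is doubly bonded to C9, which carries the hydroxyl group and one hydrogen. In the product the acetyl group stands on C9, next to the hydroxyl group, and C4 is a terminal methylene carbon doubly bonded to C6. Neither structure contains a ring, and each carbon keeps its count of hydrogens. The bookkeeping is short: C4-C7 breaks, C7-C9 forms, C6-C9 drops to a single bond and C4-C6 rises to a double bond.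

The forecaster judged this to be a formally sigmatropic shift of an acyl carbon. It reasoned that a suprafacial shift of this kind would have no symmetry-allowed concerted path. The forecaster pictured the transition state as an acyl fragment hovering over an allyl-type unit. The amino group on C6 and the hydroxyl group on C9 should make the three-carbon unit electron-rich. The forecaster argued that the migrating acetyl group could then carry partial negative charge, and that nitrogen would stabilise partial positive charge on the three-carbon unit. Such zwitterionic character was thought to lower the cost of the transition state compared with a bare hydrocarbon shift. A figure for the barrier would have to weigh this relief against the symmetry penalty.

The forecaster reasoned that the reactant would be favoured, with nitrogen and oxygen both conjugated to its double bond. The product would place the hydroxyl group on a saturated carbon and would keep only a terminal enamine beside a ketone. The forecaster concluded that the step would be endothermic and that the transition state would therefore be late. Both partial bonds should be long, with the forming C7-C9 somewhat shorter than the breaking C4-C7.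

In the calculation the saddle point between the two structures has a single imaginary frequency of 677i cm-1. C7-C9 makes up 45% of the stretching of the two forming and breaking bonds in the imaginary mode, and C4-C7 makes up 55% of the stretching of the two forming and breaking bonds in the imaginary mode. For the forming bond the optimised geometry has a C7-C9 distance of 1.55 Å at the product end of the path and a C7-C9 distance of 1.80 Å at the transition state. The forecast of 2.10 Å for C7-C9 is 0.30 Å longer than the calculated value. The breaking bond shows a C4-C7 distance of 1.52 Å at the reactant end of the path and a C4-C7 distance of 1.81 Å at the transition state. The forecast of 2.25 Å for C4-C7 is 0.44 Å longer than the calculated value. C7-C9 at the transition state, 1.80 Å, and C4-C7, 1.81 Å, are about the same.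

Lengths alone leave open how far each bond has come, and for that question the bond orders are of Wiberg's kind, in the IAO basis and the charges are IAO charges, at B3LYP-D3(BJ)/def2-SVP. The saddle point has C7-C9 with a bond order of 0.62 at the transition state and C4-C7 with a bond order of 0.64. The two bonds of the carbon chain that also change show C4-C6 with a bond order of 1.16 and C6-C9 with a bond order of 1.07. C7-C9 has made 67% of its change in bond order, while C4-C7 has made 36% of its change in bond order. On average the two forming and breaking bonds stand at 51% of their change in bond order. As to where the saddle point stands on the path, the blind forecast that the transition state would be late does not hold: the transition state is central. C7-C9 is further along than C4-C7 at the transition state, and along the path C7-C9 changes before C4-C7. Along the path the bonds change in one stage.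

Energy comes next, and barriers are counted from the minimum at the reactant end of the path; unless something else is named they are given in electronic energy, in the gas phase, at ωB97M-V/def2-TZVP//B3LYP-D3(BJ)/def2-SVP. The step comes out with a reaction energy of -2.0 kcal/mol in electronic energy between the minima at the two ends of the path at ωB97M-V/def2-TZVP//B3LYP-D3(BJ)/def2-SVP in the gas phase. At this level and between these minima, the blind forecast that the step would be endothermic does not hold. The remaining question is the climb to the saddle point: the barrier in electronic energy above the minimum at the reactant end of the path in the gas phase, always with the saddle point and the minima on both sides as optimised at B3LYP-D3(BJ)/def2-SVP, comes to 46.2 kcal/mol at B3LYP-D3(BJ)/def2-SVP, 47.0 kcal/mol at M06-2X/def2-TZVP and 46.9 kcal/mol at ωB97M-V/def2-TZVP. The blind forecast of 42.0 kcal/mol for the barrier in electronic energy above the minimum at the reactant end of the path at ωB97M-V/def2-TZVP//B3LYP-D3(BJ)/def2-SVP in the gas phase lies 4.9 kcal/mol under the calculated value.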